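`CC(=O)Oc1cnc[c:5]([N:9]=[N+:2]=[N-:8])[n:3]1`

The six-membered ring of the reactant holds two nitrogen atoms, and an azide group stands on its carbon C5. Within that group, N9 is bound to C5, N2 is the central atom with the formal positive charge, and N8 is the terminal atom with the formal negative charge. Next to C5 in the ring lies the ring nitrogen N3, whose other neighbour is the carbon that bears the acetoxy group. The step is drawn as `CC(=O)Oc1cnc[c:5]([N:9]=[N+:2]=[N-:8])[n:3]1>>CC(=O)Oc1cnc[c:5]2[n:9][n:2][n:8][n:3]12`. The step drawn here, read from left to right, is an azide-tetrazole ring closure. The terminal atom N8 is joined to N3 in the product: the new bond N3-N8 forms and closes a five-membered ring of C5, N9, N2, N8 and N3, which shares C5 and N3 with the six-membered ring.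

How high is the barrier to this closure, and how far does the number differ from level to level? What energy lies between the two minima at each level? The saddle point and the minima on both sides were optimised at B3LYP-D3(BJ)/def2-SVP in the gas phase, and every other level is a single point on those structures. Here the level is B3LYP-D3(BJ)/def2-SVP in the gas phase, energies are told in electronic energy and a barrier is measured from the minimum at the reactant end of the path, save where something else is named. On its own structures, the closure has a barrier of 23.9 kcal/mol above the minimum at the reactant end of the path, in electronic energy at B3LYP-D3(BJ)/def2-SVP in the gas phase. A single point with a second basis set yields a barrier of 20.5 kcal/mol above the minimum at the reactant end of the path, in electronic energy at B3LYP-D3(BJ)/6-31G(d)//B3LYP-D3(BJ)/def2-SVP in the gas phase. A second functional brings a barrier of 23.9 kcal/mol above the minimum at the reactant end of the path, in electronic energy at PBE0-D3(BJ)/def2-SVP//B3LYP-D3(BJ)/def2-SVP in the gas phase. A third functional comes to a barrier of 25.1 kcal/mol above the minimum at the reactant end of the path, in electronic energy at ωB97X-D/def2-SVP//B3LYP-D3(BJ)/def2-SVP in the gas phase. That functional with a third basis set returns a barrier of 24.6 kcal/mol above the minimum at the reactant end of the path, in electronic energy at ωB97X-D/def2-TZVP//B3LYP-D3(BJ)/def2-SVP in the gas phase.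

Now the two minima. On the optimised structures, the step carries an 8.2 kcal/mol reaction energy between the minima at the two ends of the path, in electronic energy at B3LYP-D3(BJ)/def2-SVP in the gas phase. The second basis set yields a 4.5 kcal/mol reaction energy between the minima at the two ends of the path, in electronic energy at B3LYP-D3(BJ)/6-31G(d)//B3LYP-D3(BJ)/def2-SVP in the gas phase. The second functional brings a 4.0 kcal/mol reaction energy between the minima at the two ends of the path, in electronic energy at PBE0-D3(BJ)/def2-SVP//B3LYP-D3(BJ)/def2-SVP in the gas phase. The third functional comes to a 4.4 kcal/mol reaction energy between the minima at the two ends of the path, in electronic energy at ωB97X-D/def2-SVP//B3LYP-D3(BJ)/def2-SVP in the gas phase. With the third basis set, the calculation ends on a 4.1 kcal/mol reaction energy between the minima at the two ends of the path, in electronic energy at ωB97X-D/def2-TZVP//B3LYP-D3(BJ)/def2-SVP in the gas phase.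

The barriers can now be set against the level of the geometry. For the second basis set, with B3LYP-D3(BJ)/def2-SVP as the reference, B3LYP-D3(BJ)/6-31G(d)//B3LYP-D3(BJ)/def2-SVP gives a barrier, counted from the minimum at the reactant end of the path, that is 3.4 kcal/mol lower, in electronic energy in the gas phase. For the second functional, from B3LYP-D3(BJ)/def2-SVP to PBE0-D3(BJ)/def2-SVP//B3LYP-D3(BJ)/def2-SVP the barrier, counted from the minimum at the reactant end of the path, moves by 0.0 kcal/mol: the two values count as about the same; both barriers are in electronic energy in the gas phase. For the third functional, with B3LYP-D3(BJ)/def2-SVP as the reference, ωB97X-D/def2-SVP//B3LYP-D3(BJ)/def2-SVP gives a barrier, counted from the minimum at the reactant end of the path, that is 1.2 kcal/mol higher, in electronic energy in the gas phase. For the third basis set, with B3LYP-D3(BJ)/def2-SVP as the reference, ωB97X-D/def2-TZVP//B3LYP-D3(BJ)/def2-SVP moves the barrier, counted from the minimum at the reactant end of the path, by no more than 0.7 kcal/mol, in electronic energy in the gas phase: the two values count as about the same.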